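The groups at the reacting atoms are what I read off the drawing of this step: `C1CC1[C:10]([CH:4]=[C:3]=[O:7])=[O:6].C[C:2](C(F)(F)F)=[O:8]>>C[C@:2]1(C(F)(F)F)[O:6][C:10](C2CC2)=[CH:4][C:3](=[O:7])[O:8]1`. The left-hand molecule, `[O:7]=[C:3]=[CH:4][C:10](=[O:6])C1CC1`, carries a cyclopropyl group on C10, and C10 is also the ketone carbon, double-bonded to O6. Next to C10 stands C4, a carbon with one hydrogen and no other substituent. C4 is joined to the ketene carbon C3, which carries O7. The right-hand molecule, `C[C:2](=[O:8])C(F)(F)F`, is a ketone with two different groups on its carbonyl carbon C2: a methyl group and a trifluoromethyl group. O8 is its carbonyl oxygen, and it has no substituent beyond C2.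

The step drawn here, read from left to right, is a [4+2] cycloaddition of an alpha-oxoketene with a carbonyl compound to a 1,3-dioxin-4-one.

On the left-hand molecule, O6, C10, C4 and C3 make a run of four atoms. On the right-hand molecule, C2 and O8 make a run of two. The ends of these runs are the atoms that meet: O6 goes to C2, and O8 goes to C3. So O6-C2 forms and C3-O8 forms, and these two new bonds are what joins the molecules. No bond breaks outright in this step. The remaining changes stay inside the two runs. C10-C4 rises to a double bond. O6-C10 drops to a single bond. C4-C3 drops to a single bond. C2-O8 drops to a single bond.

The product, `C[C@@:2]1(C(F)(F)F)[O:8][C:3](=[O:7])[CH:4]=[C:10](C2CC2)[O:6]1`, has a six-membered ring, which runs from C2 through O6, C10, C4, C3 and O8 and back to C2. Each group can be traced to its new place. C2 keeps its methyl group and its trifluoromethyl group and now carries two ring oxygens, O6 and O8, which makes it a fully substituted carbon with one configuration as drawn. C10 keeps the cyclopropyl group, whose three-membered ring is untouched in the drawing, and C10 now sits between O6 and C4. C4 keeps its one hydrogen. C3 keeps O7 as a carbonyl oxygen outside the ring, and O8 sits on C3 as well, so C3 is now the carbon of an ester group.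

Counted from the complex of the two partners, the energies are electronic, at B3LYP-D3(BJ)/def2-SVP in the gas phase; how far a bond has come is measured by the share made of its change in Wiberg bond order from end to end of the path. 4.6 kcal/mol is the barrier, -23.0 kcal/mol the reaction energy. At the saddle point O6-C2 measures 2.03 Å (bond order 0.25) and C3-O8 measures 2.06 Å (bond order 0.22). On the mean the two forming bonds have come 24% of their way at the saddle point; the 136 steps of its class computed alike show a median of 24%, eight of ten between 19% and 32%: this step lies inside that span. Cut in two at their median reaction energy, -22.6 kcal/mol, these steps part so: the more downhill half has its saddle points at a median of 22%, the other half at 27%: in this class the bonds have come less far at the saddle points of the more downhill steps; this step is of the more downhill half. Three classes computed alike, in the order of their median reaction energies, each with that median and with the median of how far the bonds have come at its saddle points: a 1,3-dipolar cycloaddition of an azide to an alkyne, 154 steps: -66.5 kcal/mol, 22%; this step's class, 136 steps: -22.6 kcal/mol, 24%; an electrocyclic ring opening of a cyclobutene, 210 steps: -9.5 kcal/mol, 45%. Eight of ten or more of the steps of this step's class keep within 8 points of its median; allow for as much on a next step of the class; less far the more downhill that next step is.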